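The bonds to be made and broken are named by the atom labels of `C[N:8](C)[C@@H:1](C)[CH2:7][O:4]N>>C[N:8](C)[CH2:7][C@@H:1](C)[O:4]N`. A class here gathers steps in which the same bonds change; in this step a carbon-nitrogen bond forms, a carbon-oxygen bond forms, a carbon-nitrogen bond breaks and a carbon-oxygen bond breaks; its fellow members are steps that start from one molecule, from two public data sets, recomputed here. Of a structure only the changing bonds, and which of them have an atom in common, decide on membership; 10 non-hydrogen atoms is the largest member's size. C7-N8 and C1-O4 are the new bonds, and C7-O4 and C1-N8 are lost, so each of the two carbons exchanges one heteroatom for another. The reactant is an uncharged open chain built on the adjacent carbons C1 and C7. C1 is a stereocentre bearing a hydrogen, a methyl group, C7 and the amine nitrogen N8. N8 carries two methyl groups, which makes it a tertiary amine nitrogen. C7 is a methylene carbon bearing the oxygen O4, and O4 is bonded to an unlabelled amino nitrogen with two hydrogens, which completes an aminooxy group. The product is an isomer of the reactant, with the dimethylamino group on the methylene carbon C7 and the aminooxy group on the stereocentre C1. At the saddle point C1, C7, O4 and N8 make up a ring of four atoms. Counted from the minimum at the reactant end of the path: electronic energies, gas phase, geometries from B3LYP-D3(BJ)/def2-SVP throughout. At B3LYP/def2-SVP this step's barrier is 79.1 kcal/mol, at B3LYP-D3(BJ)/def2-SVP 79.3 kcal/mol: a move by +0.2 kcal/mol. The class's own record, 107 steps computed alike: a median move of -0.2 kcal/mol, eight of ten from -0.8 kcal/mol to +0.3 kcal/mol: this step lies inside that span. A small median move, -0.2 kcal/mol: the allowance is what to mind; take the barrier at B3LYP/def2-SVP of a next step computed alike and add the median of its class; the barrier at B3LYP-D3(BJ)/def2-SVP should lie within 0.6 kcal/mol of that: the sum lay that near in eight of ten or more of the steps counted. On this step itself the barrier at B3LYP/def2-SVP lies 0.2 kcal/mol from the one at B3LYP-D3(BJ)/def2-SVP; the median added brings it to 78.9 kcal/mol, 0.4 kcal/mol away: within the allowance; here the barrier at B3LYP/def2-SVP taken as it is lies nearer than the sum. This step belongs to the 107 steps counted.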